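On `Br[c:6]1[cH:2][cH:9]o[cH:8]1` the bromine stands on C6, and C6 is bonded to C2 and C8. C8 and C9 are the two ring carbons joined to the ring oxygen: C8 is next to the bromine-bearing carbon, and C9 is next to C2, which bears a hydrogen. On `O=[N+]([O-])/[CH:1]=[CH:3]/C1CC1` the double bond C1-C3 carries the nitro group on C1 and the cyclopropyl group on C3.

The two molecules can join in two ways. In the para paths C9-C1 and C8-C3 form, as in `Br[c:6]1[cH:2][cH:9]o[cH:8]1.O=[N+]([O-])/[CH:1]=[CH:3]/C1CC1>>O=[N+]([O-])[C@@H:1]1[C@@H:9]2O[C@@H:8]([C:6](Br)=[CH:2]2)[C@H:3]1C1CC1`. In the meta paths C9-C3 and C8-C1 form, as in `Br[c:6]1[cH:2][cH:9]o[cH:8]1.O=[N+]([O-])/[CH:1]=[CH:3]/C1CC1>>O=[N+]([O-])[C@H:1]1[C@H:8]2O[C@H:9]([CH:2]=[C:6]2Br)[C@@H:3]1C1CC1`. Each way has an exo and an endo form, named for the nitro group, and this gives four paths: exo para to `O=[N+]([O-])[C@H:1]1[C@H:3](C2CC2)[C@H:8]2O[C@@H:9]1[CH:2]=[C:6]2Br`, exo meta to `O=[N+]([O-])[C@@H:1]1[C@@H:3](C2CC2)[C@H:9]2[CH:2]=[C:6](Br)[C@@H:8]1O2`, endo meta to `O=[N+]([O-])[C@@H:1]1[C@@H:3](C2CC2)[C@@H:9]2[CH:2]=[C:6](Br)[C@H:8]1O2` and endo para to `O=[N+]([O-])[C@@H:1]1[C@@H:3](C2CC2)[C@H:8]2O[C@@H:9]1[CH:2]=[C:6]2Br`. In every path C2-C6 gains double-bond character, while C9-C2, C6-C8 and C1-C3 each drop to a single bond.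

The forecaster reasoned that the nitro group would draw the new bond to C3 ahead of the bond to C1. It expected that lopsidedness to decide the regiochemistry. In the para paths the charge in the ring would spread over C6, C2 and C9, and the ring oxygen and the bromine could feed it from their lone pairs. In the meta paths the bromine would stand on the middle atom of C8, C6 and C2, and it would give no such relief. The forecaster expected that the para paths would have the lower barrier for both endo and exo. The forecaster reasoned that the nitro group would gain in the endo paths from its nearness to the remaining diene orbital. It judged that the endo preference should be the smaller of the two effects, and that both para transition states should lie below both meta ones.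

For the numbers from here on, unless the sentence names something else, read every energy as electronic energy at ωB97M-V/def2-TZVP on geometries from B3LYP-D3(BJ)/def2-SVP in the gas phase and every barrier as measured from the separated molecules. Concerning the four barriers, the blind forecast that the barriers would rise in the order the endo para path, the exo para path, the endo meta path and the exo meta path holds as far as the calculation tells them apart: in rising order of the barrier in electronic energy above the separated molecules at ωB97M-V/def2-TZVP//B3LYP-D3(BJ)/def2-SVP in the gas phase: the endo para path, 17.2 kcal/mol; the endo meta path, 18.8 kcal/mol, and the exo para path, 19.2 kcal/mol, and the exo meta path, 19.6 kcal/mol, about the same.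

The endo para path is favoured over the endo meta path, of the paths computed, and the barrier in electronic energy above the separated molecules at ωB97M-V/def2-TZVP//B3LYP-D3(BJ)/def2-SVP in the gas phase of the endo meta path lies 1.6 kcal/mol above that of the endo para path. Within the para pair, the barrier in electronic energy above the separated molecules at ωB97M-V/def2-TZVP//B3LYP-D3(BJ)/def2-SVP in the gas phase of the endo para path lies 2.0 kcal/mol below that of the exo para path. Set against the exo meta path, the barrier in electronic energy above the separated molecules at ωB97M-V/def2-TZVP//B3LYP-D3(BJ)/def2-SVP in the gas phase of the endo para path lies 2.4 kcal/mol below that of the exo meta path. Across the series the calculation gives a range of 2.4 kcal/mol between the lowest and the highest value of the barrier in electronic energy above the separated molecules at ωB97M-V/def2-TZVP//B3LYP-D3(BJ)/def2-SVP in the gas phase in the series.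

What do the saddle points themselves look like? The bond orders are of Wiberg's kind, in the IAO basis and the charges are IAO charges, at B3LYP-D3(BJ)/def2-SVP. In each path the reacting atoms form a ring of six atoms, and the transition state is central in all four paths. For the two para paths, on average the two forming bonds stand at 44% of their change in bond order at the transition state of the endo para path, and on average the two forming bonds stand at 45% of their change in bond order at the transition state of the exo para path. For the two meta paths, on average the two forming bonds stand at 45% of their change in bond order at the transition state of the endo meta path, and on average the two forming bonds stand at 46% of their change in bond order at the transition state of the exo meta path.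

The two para saddle points show a synchronicity of 0.74 at the transition state of the endo para path and a synchronicity of 0.81 at the transition state of the exo para path. The two meta saddle points show a synchronicity of 0.79 at the transition state of the endo meta path and a synchronicity of 0.89 at the transition state of the exo meta path. Bond by bond, C8-C3 is further along than C9-C1 at the transition state of the endo para path, and C8-C3 is further along than C9-C1 at the transition state of the exo para path.

The charges on the reacting carbons can be set side by side for the endo pair. The ring termini of the endo para path show C9 with a charge of 0.08 e at the transition state of the endo para path and C8 with a charge of 0.05 e. The alkene carbons of that path show C1 with a charge of -0.15 e and C3 with a charge of -0.11 e. The ring termini of the endo meta path show C9 with a charge of 0.06 e at the transition state of the endo meta path and C8 with a charge of 0.07 e. The alkene carbons of that path show C3 with a charge of -0.12 e and C1 with a charge of -0.15 e.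

Each path ends at its own product. The endo para path has a reaction energy of -16.4 kcal/mol in electronic energy between the separate, relaxed molecules of the two sides at ωB97M-V/def2-TZVP//B3LYP-D3(BJ)/def2-SVP in the gas phase on the endo para path. The exo para path has a reaction energy of -15.8 kcal/mol in electronic energy between the separate, relaxed molecules of the two sides at ωB97M-V/def2-TZVP//B3LYP-D3(BJ)/def2-SVP in the gas phase on the exo para path. The endo meta path has a reaction energy of -15.0 kcal/mol in electronic energy between the separate, relaxed molecules of the two sides at ωB97M-V/def2-TZVP//B3LYP-D3(BJ)/def2-SVP in the gas phase on the endo meta path. The exo meta path has a reaction energy of -15.4 kcal/mol in electronic energy between the separate, relaxed molecules of the two sides at ωB97M-V/def2-TZVP//B3LYP-D3(BJ)/def2-SVP in the gas phase on the exo meta path.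

A second set of barriers completes the comparison. The endo para path shows a barrier on the endo para path of 13.8 kcal/mol in electronic energy above the separated molecules at B3LYP-D3(BJ)/def2-SVP in the gas phase. The endo meta path shows a barrier on the endo meta path of 15.6 kcal/mol in electronic energy above the separated molecules at B3LYP-D3(BJ)/def2-SVP in the gas phase. The exo para path shows a barrier on the exo para path of 15.9 kcal/mol in electronic energy above the separated molecules at B3LYP-D3(BJ)/def2-SVP in the gas phase. The exo meta path shows a barrier on the exo meta path of 16.9 kcal/mol in electronic energy above the separated molecules at B3LYP-D3(BJ)/def2-SVP in the gas phase.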